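What happens, bond by bond, when these two molecules meet?

Let us begin with the frontier orbitals of the two molecules in the drawing: `CC(C)C[C:1][F:6].CC[SiH3:5]>>CC[SiH2:5][C@@H:1](CC(C)C)[F:6]`. Partner A is `CC(C)C[C:1][F:6]`, which bears C1 and F6, and partner B is `CC[SiH3:5]`, which bears Si5 and H5. Partner A shows the HOMO of partner A at -6.2 eV at B3LYP-D3(BJ)/def2-SVP and the LUMO of partner A at -2.1 eV at B3LYP-D3(BJ)/def2-SVP. Partner B shows the HOMO of partner B at -8.3 eV at B3LYP-D3(BJ)/def2-SVP and the LUMO of partner B at 1.0 eV at B3LYP-D3(BJ)/def2-SVP. Which of them gives electrons to the other? Pair the occupied frontier orbital of each partner with the empty one of its neighbour: the gap from the HOMO of partner B to the LUMO of partner A at B3LYP-D3(BJ)/def2-SVP, 6.1 eV, is smaller than the gap from the HOMO of partner A to the LUMO of partner B at B3LYP-D3(BJ)/def2-SVP, 7.2 eV. We come back to that question at the saddle point.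

As drawn, from left to right, this step is an insertion of a singlet carbene into the Si-H bond of a hydrosilane.

Now read the structures. C1 carries F6 and an isobutyl group. Si5 carries an ethyl group and three hydrogens, and H5 is the one that moves. Two bonds have to form, C1-Si5 and C1-H5, and one has to break, Si5-H5. C1 then bears Si5, the former H5, F6 and the isobutyl group. How far apart do these atoms stand at the saddle point? How far has each bond come there, and where does that put the saddle point between reactant and product?

The optimised saddle point has lengths of 2.59 Å for C1-Si5 and 2.13 Å for C1-H5 and 1.51 Å for Si5-H5 at the transition state, with a single imaginary frequency of 97i cm-1. The path starts from Si5-H5 measuring 1.50 Å at the reactant end of the path and ends at C1-Si5 measuring 1.93 Å at the product end of the path and C1-H5 measuring 1.10 Å.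

To count progress along the path, note that bond orders are Wiberg bond orders in the IAO basis and charges are IAO charges, at B3LYP-D3(BJ)/def2-SVP. C1-Si5 has covered 20% of the way to its product bond order at the transition state; C1-H5 has covered 11% of the way to its product bond order; Si5-H5 has covered 12% of the way to its product bond order. Si5-H5 and C1-H5 are about equally far along at the transition state. On average the three forming and breaking bonds stand at 14% of their change in bond order at the transition state, and the transition state is early.

Back to the electrons: does either partner carry charge at the saddle point? The calculation assigns a net charge of 0.00 e on partner A at the transition state and a net charge of 0.00 e on partner B at the transition state.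

Energies come next, and unless the sentence names something else, read every energy as electronic energy at M06-2X/def2-TZVP on geometries from B3LYP-D3(BJ)/def2-SVP in the gas phase and every barrier as measured from the complex of the two partners. What does it cost to bend each partner into its shape at the saddle point? Here the electronic distortion energy of partner A at B3LYP-D3(BJ)/def2-SVP in the gas phase, 1.7 kcal/mol, and that of partner B, 2.4 kcal/mol, are about the same. What do the bent partners offer each other? They meet with an electronic interaction energy of -6.9 kcal/mol between the two distorted partners at the transition state at B3LYP-D3(BJ)/def2-SVP in the gas phase.

How high is the climb? The calculation arrives at a barrier of 2.2 kcal/mol at M06-2X/def2-TZVP//B3LYP-D3(BJ)/def2-SVP in the gas phase, in electronic energy, above the complex of the two partners. And where does the step end? It ends with a reaction energy of -76.4 kcal/mol at M06-2X/def2-TZVP//B3LYP-D3(BJ)/def2-SVP in the gas phase, in electronic energy, between the minima at the two ends of the path.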